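`CC(=O)c1ccc([C:6]#[N+:8][N-:1][CH:4]=[CH2:5])cc1`

Student: I have a nitrile imine that carries a vinyl group on one nitrogen; how does it turn into a ring, and how high is the barrier on the way?

Tutor: Let us go slowly and start with the groups on the reacting atoms. C6 carries a benzene ring, and that ring bears an acetyl group in the para position. C6 is triply bonded to N8, which has a formal positive charge. N8 is bonded to N1, which has a formal negative charge. N1 carries the vinyl group: C4 is the carbon next to N1 and has one hydrogen, and C5 is the methylene end with two. Written out, the reaction is `CC(=O)c1ccc([C:6]#[N+:8][N-:1][CH:4]=[CH2:5])cc1>>CC(=O)c1ccc([C:6]2=[N:8][N:1]=[CH:4][CH2:5]2)cc1`.

The step drawn here, read from left to right, is a 1,5-electrocyclisation of an N-vinyl nitrile imine.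

Now read the right-hand side of the arrow. C6 and C5 are the two ends of a chain, with N8, N1 and C4 between them, so joining them closes a ring. The product has a five-membered ring. C6-C5 is the new bond. The multiple bonds shift as well: C6-N8 goes from triple to double, N1-C4 rises to a double bond, and C4-C5 drops to a single bond. N1-N8 is drawn single on both sides. The formal charges on N8 and N1 are gone on the right. The benzene ring and the acetyl group look the same on both sides, and C4 and C5 keep their hydrogens.

That is all the drawing can tell us, so let us turn to the calculation and walk along its path from the reactant end. Two conventions come in here, one for energies and one for bonds. Unless something else is named, an energy here is an electronic energy at B3LYP-D3(BJ)/def2-SVP in the gas phase, and a barrier is counted from the minimum at the reactant end of the path. Charges are IAO charges and bond orders are Wiberg bond orders in the IAO basis. The path has a single stage.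

Where does the transition state lie? The transition state comes at 32% of the stretch of the path in which the bonds change.

How far has the bond change come at that saddle point? Judged by how far the bond change has come at the transition state, 28% (under 40% early, over 60% late), the transition state is early; the per cent of the stretch says where it lies on the way, which is another measure.

And how high is the barrier you asked about? The climb comes out as a barrier of 18.5 kcal/mol in electronic energy above the minimum at the reactant end of the path at B3LYP-D3(BJ)/def2-SVP in the gas phase. Beside it stands a barrier of 13.9 kcal/mol in electronic energy above the minimum at the reactant end of the path at ωB97M-V/def2-TZVP//B3LYP-D3(BJ)/def2-SVP in the gas phase.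

Now take C6-C5, the bond that closes the ring, and keep your eye on C5 and C6. 32% into the stretch of the path in which the bonds change, the electronic energy at B3LYP-D3(BJ)/def2-SVP in the gas phase stands at 18.5 kcal/mol above the minimum at the reactant end of the path; C6-C5 is 2.39 Å long (bond order 0.33).

At what point of the stretch does C6-C5 pass the midpoint of its change? C6-C5 reaches half of its change at 49% of the stretch of the path in which the bonds change.

Look at C6-C5 once more, towards the close of the stretch. 98% into the stretch of the path in which the bonds change, the electronic energy at B3LYP-D3(BJ)/def2-SVP in the gas phase stands at 23.0 kcal/mol below the minimum at the reactant end of the path; C6-C5 is 1.67 Å long (bond order 0.96).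

The point at 98% of that stretch is not the path's end: its energy stands 14.5 kcal/mol above the minimum at the product end of the path. For the step as a whole the calculation gives a reaction energy in electronic energy between the minima at the two ends of the path at B3LYP-D3(BJ)/def2-SVP in the gas phase that comes to -37.5 kcal/mol. B3LYP-D3(BJ)/def2-SVP puts this step's reaction energy too high: on the same geometries ωB97M-V/def2-TZVP gives -50.1 kcal/mol.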